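One bond has to be made and one has to be broken in `C[S:4][O:1][C:3](C)(C)[C:5]#[C:2]C1CCC1>>C[S@@:4](=[O:1])[C:2](C1CCC1)=[C:5]=[C:3](C)C`: C2-S4 forms and C3-O1 breaks. Read the two sides atom by atom. On the left, S4 carries a methyl group and is bonded to O1. O1 is bonded to C3, which holds two methyl groups, and C3 is joined to the alkyne carbon C5. The other alkyne carbon, C2, carries the cyclobutyl ring. On the right, S4 is bonded to C2, and O1 is bonded to S4 alone.

As drawn, from left to right, this step is a [2,3]-sigmatropic rearrangement of a propargylic sulfenate to an allenyl sulfoxide.

The bonds between these atoms change too: O1-S4 rises to a double bond, C5-C3 rises to a double bond, and C2-C5, a triple bond on the left, is drawn double on the right. The saddle point and the minima on both sides were optimised at B3LYP-D3(BJ)/def2-SVP, and at that saddle point the reacting atoms form a ring of five atoms: S4, O1, C3, C5 and C2. Every other level here is a single point on those geometries.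

If I am planning around this step, I have plain questions. How high is the barrier, and how far does that number differ from level to level? Where does the product stand against the reactant at each level? For what comes next, unless the sentence names something else, read every energy as electronic energy at B3LYP-D3(BJ)/def2-SVP in the gas phase and every barrier as measured from the reactant at its lowest located minimum.

Take the shifts first, each counted from the level of the geometries. The first single point to try is B3LYP/def2-SVP: from B3LYP-D3(BJ)/def2-SVP to B3LYP/def2-SVP//B3LYP-D3(BJ)/def2-SVP the barrier, counted from the reactant at its lowest located minimum, rises by 2.8 kcal/mol; both barriers are in electronic energy in the gas phase. Next in line is ωB97X-D/def2-SVP, on the same basis set: from B3LYP-D3(BJ)/def2-SVP to ωB97X-D/def2-SVP//B3LYP-D3(BJ)/def2-SVP the barrier, counted from the reactant at its lowest located minimum, rises by 7.0 kcal/mol; both barriers are in electronic energy in the gas phase. Then the basis set changes as well, with ωB97X-D/def2-TZVP: from B3LYP-D3(BJ)/def2-SVP to ωB97X-D/def2-TZVP//B3LYP-D3(BJ)/def2-SVP the barrier, counted from the reactant at its lowest located minimum, rises by 1.5 kcal/mol; both barriers are in electronic energy in the gas phase.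

Now the barriers themselves, in the same order. For this oxygen-to-sulfur shift, the level of the geometries has a 19.0 kcal/mol barrier at B3LYP-D3(BJ)/def2-SVP in the gas phase, in electronic energy, above the reactant at its lowest located minimum. The first single point comes out with a 21.8 kcal/mol barrier at B3LYP/def2-SVP//B3LYP-D3(BJ)/def2-SVP in the gas phase, in electronic energy, above the reactant at its lowest located minimum. The second has a 26.0 kcal/mol barrier at ωB97X-D/def2-SVP//B3LYP-D3(BJ)/def2-SVP in the gas phase, in electronic energy, above the reactant at its lowest located minimum. The third has a 20.5 kcal/mol barrier at ωB97X-D/def2-TZVP//B3LYP-D3(BJ)/def2-SVP in the gas phase, in electronic energy, above the reactant at its lowest located minimum.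

That leaves the two ends of the step, the allenyl sulfoxide against the propargylic sulfenate, again level by level. The calculation on the optimised structures starts with a reaction energy of 5.8 kcal/mol at B3LYP-D3(BJ)/def2-SVP in the gas phase, in electronic energy, between the reactant and the product, each at its lowest located minimum. Beside it stands a reaction energy of 7.1 kcal/mol at B3LYP/def2-SVP//B3LYP-D3(BJ)/def2-SVP in the gas phase, in electronic energy, between the reactant and the product, each at its lowest located minimum. Then comes a reaction energy of 7.6 kcal/mol at ωB97X-D/def2-SVP//B3LYP-D3(BJ)/def2-SVP in the gas phase, in electronic energy, between the reactant and the product, each at its lowest located minimum. The list closes with a reaction energy of -4.7 kcal/mol at ωB97X-D/def2-TZVP//B3LYP-D3(BJ)/def2-SVP in the gas phase, in electronic energy, between the reactant and the product, each at its lowest located minimum.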